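What has to be known before a number for this step means anything? Start with the drawing: `C1CC([N+:7]([BH3-:6])=[CH2:5])C1>>C1CC([N:7]([BH2:6])[CH3:5])C1`. On the left, N7 carries three groups: the methylene end C5 by a double bond, the boron B6 by a single bond, and a carbon of a saturated ring. That ring has four members. N7 bears a formal plus charge and B6 a formal minus charge. B6 holds three hydrogens, and H6 is the one that moves. On the right, the former H6 sits on C5, which has become a methyl group, and neither N7 nor B6 bears a formal charge. The drawing therefore asks for three changes: B6-H6 breaks, H6-C5 forms, and C5-N7 drops to a single bond. As drawn, from left to right, this step is a hydride shift from boron to carbon in the Lewis adduct of a borane and an imine. The step starts from the Lewis adduct of the borane and the imine, and the B-N bond stays; the saddle point and the path are computed here for that adduct alone, in the gas phase.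

The drawing stops there, and the open questions are plain. How high is the saddle point? From which point is that height counted? Does the height move when the energy is evaluated differently on the same structures? What does a surrounding continuum do to it? Where does the step end?

A height needs its terms stated, and the terms here are the setting, unless another is named: electronic energy, ωB97M-V/def2-TZVP//B3LYP-D3(BJ)/def2-SVP, the gas phase, with a barrier measured from the reactant at its lowest located minimum. Counted that way, the step faces a 29.0 kcal/mol barrier at ωB97M-V/def2-TZVP//B3LYP-D3(BJ)/def2-SVP in the gas phase, in electronic energy, above the reactant at its lowest located minimum.

A sceptic asks next about the zero. The path has a minimum of its own at the reactant end, and that point can serve as the start of the count. From there the calculation arrives at a 29.1 kcal/mol barrier at ωB97M-V/def2-TZVP//B3LYP-D3(BJ)/def2-SVP in the gas phase, in electronic energy, above the minimum at the reactant end of the path.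

Does the figure depend on the level? Hold the geometry still and change only the energy evaluation: one set of structures, the saddle point and the minima on both sides as optimised at B3LYP-D3(BJ)/def2-SVP, gives a barrier in electronic energy above the reactant at its lowest located minimum in the gas phase of 30.2 kcal/mol at B3LYP-D3(BJ)/def2-SVP, 29.2 kcal/mol at M06-2X/6-311+G(d,p), 28.6 kcal/mol at PBE0-D3(BJ)/def2-SVP, 29.6 kcal/mol at ωB97X-D/def2-SVP and 29.0 kcal/mol at ωB97M-V/def2-TZVP. What does a change of level amount to against the level that supplied the geometry? From B3LYP-D3(BJ)/def2-SVP to PBE0-D3(BJ)/def2-SVP//B3LYP-D3(BJ)/def2-SVP the barrier, counted from the reactant at its lowest located minimum, falls by 1.6 kcal/mol; both barriers are in electronic energy in the gas phase. For a second functional, from B3LYP-D3(BJ)/def2-SVP to ωB97X-D/def2-SVP//B3LYP-D3(BJ)/def2-SVP the barrier, counted from the reactant at its lowest located minimum, moves by 0.6 kcal/mol: the two values count as about the same; both barriers are in electronic energy in the gas phase.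

One thing remains to test: what happens once a continuum surrounds the adduct? At B3LYP-D3(BJ)/def2-SVP, in electronic energy, a conductor-like polarizable continuum model of toluene in place of the gas phase raises the barrier, counted from the reactant at its lowest located minimum, by 1.7 kcal/mol, and at B3LYP-D3(BJ)/def2-SVP, in electronic energy, the SMD (solvation model based on density) continuum model of toluene in place of the gas phase raises the barrier, counted from the reactant at its lowest located minimum, by 2.0 kcal/mol. The second solvent, treated in the same two ways, comes next: at B3LYP-D3(BJ)/def2-SVP, in electronic energy, a conductor-like polarizable continuum model of acetonitrile in place of the gas phase raises the barrier, counted from the reactant at its lowest located minimum, by 3.0 kcal/mol, and at B3LYP-D3(BJ)/def2-SVP, in electronic energy, the SMD (solvation model based on density) continuum model of acetonitrile in place of the gas phase raises the barrier, counted from the reactant at its lowest located minimum, by 3.6 kcal/mol.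

Where does the step lead? The step has a reaction energy of -29.3 kcal/mol at B3LYP-D3(BJ)/def2-SVP in the gas phase, in electronic energy, between the minima at the two ends of the path. It also has a reaction energy of -29.0 kcal/mol at ωB97M-V/def2-TZVP//B3LYP-D3(BJ)/def2-SVP in the gas phase, in electronic energy, between the minima at the two ends of the path.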